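Let us begin with the frontier orbitals of the two molecules on the board, and name them as we go: partner A is `O=C([C:9]1=[CH:1][CH:6]=[CH:5][CH2:3][CH2:7]1)C(F)(F)F`, which bears C1, C3, C5, C6, C7, C9, H3 and H7, and partner B is `[CH:10]#[CH:8]`, which bears C8 and C10. Take the ring molecule and its orbitals: here you meet the HOMO of partner A at -6.7 eV at B3LYP-D3(BJ)/def2-SVP and the LUMO of partner A at -2.6 eV at B3LYP-D3(BJ)/def2-SVP. Beside them stand the HOMO of partner B at -8.0 eV at B3LYP-D3(BJ)/def2-SVP and the LUMO of partner B at 1.0 eV at B3LYP-D3(BJ)/def2-SVP. Which filled orbital faces which empty one across the narrow gap? The gap from the HOMO of partner A to the LUMO of partner B at B3LYP-D3(BJ)/def2-SVP, 7.7 eV, is larger than the gap from the HOMO of partner B to the LUMO of partner A at B3LYP-D3(BJ)/def2-SVP, 5.3 eV.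

Now write down the step itself: `O=C(C(F)(F)F)[C:9]1=[CH:1][CH:6]=[CH:5][CH2:3][CH2:7]1.[CH:10]#[CH:8]>>O=C(C(F)(F)F)[c:9]1[cH:1][cH:6][cH:5][cH:3][cH:7]1.[CH2:10]=[CH2:8]`. The step drawn here, read from left to right, is a transfer of two hydrogens from a cyclohexadiene to an alkyne, drawn as one step.

What does the drawing ask of you? Two bonds form, H3-C10 and H7-C8, and two break, H3-C3 and C7-H7. C3 and C7 are neighbours in the six-membered ring of partner A, and C8 and C10 are the two carbons of partner B. Each ring hydrogen goes to its own alkyne carbon, and the triple bond ends as a double bond. The trifluoroacetyl group stands on C9, which is bonded to C7, and it stays in place.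

That leaves you with some open questions. Do the two hydrogens move in one sweep? Do they behave alike, with that group standing closer to one of them? How far has each bond come at the saddle point? One convention for what follows: the bond orders are of Wiberg's kind, in the IAO basis and the charges are IAO charges, at B3LYP-D3(BJ)/def2-SVP.

Do the hydrogens move in one sweep, then? The path has a single stage. Along the path H3-C3 and C7-H7 change together, and along the path H3-C10 and H7-C8 change together.

Now the lengths. The path starts with H3-C3 measuring 1.11 Å at the reactant end of the path and C7-H7 measuring 1.10 Å. Next comes the saddle point, with H3-C10 at 1.48 Å and H7-C8 at 1.52 Å and H3-C3 at 1.27 Å and C7-H7 at 1.24 Å at the transition state.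

Do the two hydrogens differ? Look at the breaking pair: the bond order of H3-C3 at the transition state, 0.58, and that of C7-H7, 0.62, are about the same. Now the forming pair: the bond order of H3-C10 at the transition state, 0.34, and that of H7-C8, 0.30, are about the same. Partner B, meanwhile, shows C10-C8 with a bond order of 2.48 at the transition state.

Where between reactant and product are you? On average the four forming and breaking bonds stand at 34% of their change in bond order, and the transition state is early.

Back to the orbitals: which way has charge moved? Partner A has given up 0.07 e of charge at the transition state, and partner B has taken up 0.07 e of charge at the transition state.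

How high is the climb? For the energies, note that unless something else is named, an energy here is an electronic energy at ωB97X-D/def2-TZVP on geometries from B3LYP-D3(BJ)/def2-SVP in the gas phase and a barrier is counted from the separated molecules. The calculation arrives at a barrier of 30.4 kcal/mol above the separated molecules, in electronic energy at ωB97X-D/def2-TZVP//B3LYP-D3(BJ)/def2-SVP in the gas phase.

What does it cost to bend each partner into shape, and what comes back once they interact? The 24.1 kcal/mol of electronic energy to distort partner A, the 13.3 kcal/mol of electronic energy to distort partner B and the electronic interaction energy of -15.6 kcal/mol between them add up to the barrier of 21.8 kcal/mol in electronic energy above the separated molecules at B3LYP-D3(BJ)/def2-SVP in the gas phase.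

And where does the step end? It ends at a -48.9 kcal/mol reaction energy between the separate, relaxed molecules of the two sides, in electronic energy at ωB97X-D/def2-TZVP//B3LYP-D3(BJ)/def2-SVP in the gas phase.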